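`CC(C)(C)c1ccc(-[c:5]2[n:4][s:1][c:3](=O)[o:9]2)o1`

In the reaction as drawn, C5 carries a furan ring and C3 a carbonyl oxygen: `CC(C)(C)c1ccc(-[c:5]2[n:4][s:1][c:3](=O)[o:9]2)o1>>CC(C)(C)c1ccc([C:5]#[N+:4][S-:1])o1.O=[C:3]=[O:9]`.

The step drawn here, read from left to right, is a loss of carbon dioxide from a 1,3,4-oxathiazol-2-one to a nitrile sulfide.

What stands on the left? One molecule, `CC(C)(C)c1ccc(-[c:5]2[n:4][s:1][c:3](=O)[o:9]2)o1`, with two rings, both five-membered. Around the ring that bears the carbonyl oxygen, the atoms stand in the order C5, N4, S1, C3, O9, with O9 bonded to C5. N4, S1 and O9 carry no substituent.

What sits on the furan ring? The furan carbon bonded to C5 stands next to the furan oxygen, and the other carbon next to that oxygen bears a tert-butyl group.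

What stands on the right? Two separate molecules. One is `CC(C)(C)c1ccc([C:5]#[N+:4][S-:1])o1`, in which the furan ring bears the chain of C5, N4 and S1, with a formal positive charge on N4 and a formal negative charge on S1. The other is `O=[C:3]=[O:9]`, carbon dioxide, in which C3 bears O9 and the carbonyl oxygen of the left side, each by a double bond.

Which bonds are gone? C5-O9 breaks, and S1-C3 breaks. These are the two ring bonds whose loss divides the ring between the two molecules.

Which bonds are new? No pair of atoms that stands unbonded on the left is bonded on the right. C5-N4 rises to a triple bond, and C3-O9 rises to a double bond.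

One set of geometries, optimised at B3LYP-D3(BJ)/def2-SVP, serves both levels; a reaction energy is the difference between the separate, relaxed molecules of the two sides; electronic energies in the gas phase are used throughout.

For this step the calculation gives a reaction energy of 13.3 kcal/mol at B3LYP-D3(BJ)/def2-SVP and of 21.7 kcal/mol at ωB97M-V/def2-TZVP, a shift of +8.4 kcal/mol.

For this class (261 counted steps), the median shift is +7.5 kcal/mol and eight of ten fall between +6.1 kcal/mol and +9.0 kcal/mol; this step, one of those counted, lies inside that span.

With a further step of this class in hand, add 7.5 kcal/mol to the value at B3LYP-D3(BJ)/def2-SVP, and the result estimates that step's reaction energy at ωB97M-V/def2-TZVP, usually to within 1.5 kcal/mol (how far that span reaches from its median); the margin tells how well the one level can stand in for the other in this class, not how accurate either is.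

On this step: 13.3 kcal/mol plus 7.5 kcal/mol gives 20.8 kcal/mol; at ωB97M-V/def2-TZVP the calculation gives 21.7 kcal/mol; the difference, 0.9 kcal/mol, is inside the margin.

How often such an estimate holds was counted on some computed cases of the class; for further cases it may hold less often.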